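`CO[C:2]1=[C:8](OC)[C@@H:5](c2ccco2)[C:3]1=O`

C3-C5 is the one bond that has to break in `CO[C:2]1=[C:8](OC)[C@@H:5](c2ccco2)[C:3]1=O>>CO[C:2](/[C:8](OC)=[CH:5]\c1ccco1)=[C:3]=O`, and no bond forms between atoms that were unbonded: C3-C2 rises to a double bond, C8-C5 rises to a double bond, and C2-C8 drops to a single bond.

The reactant, `COC1=C(OC)[C@@H](c2ccco2)C1=O`, is a ketone built on a four-membered carbon ring. With its labels, `CO[C:2]1=[C:8](OC)[C@@H:5](c2ccco2)[C:3]1=O`, the ring can be read as C2, C8, C5 and C3, closing from C3 back to C2. C3 is the carbonyl carbon and carries no group other than its oxygen. C2 and C8 are the two alkene carbons of the ring, and each bears a methoxy group, attached through the methoxy oxygen. C5 is the saturated ring carbon, drawn as a stereocentre. It lies between C8 and C3 and bears one hydrogen and a furyl group, which is joined to it through the furan carbon next to the furan oxygen.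

The product, `CO[C:2](=[C:3]=O)/[C:8](=[CH:5]\c1ccco1)OC`, has no four-membered ring; the furan is the one ring left in it. Its chain can be read from the carbonyl oxygen through C3, C2, C8 and C5 to the furyl group. C3 now has two neighbours, C2 and its oxygen, and is the central atom of a cumulated unit. The methoxy group on C2 stays on C2, at the end of that unit. The methoxy group on C8 stays on C8, which forms an alkene unit with C5. C5 keeps its hydrogen and its furyl group and is no longer a stereocentre. No atom enters or leaves, so the product is an isomer of the reactant.

A card of this reaction's class is counted over 59 reactions that we have computed ourselves, each with a path that joins its two ends; each is, as drawn, an electrocyclic ring opening of a cyclobutenone to a vinylketene; all of them have an aryl or hetaryl group as their varied group. Energies are electronic energies at ωB97M-V/def2-TZVP//B3LYP-D3(BJ)/def2-SVP in the gas phase; a barrier counts from the minimum at the reactant end of the path. Eight of ten barriers of the card lie between 24.1 kcal/mol and 37.2 kcal/mol; the median is 29.2 kcal/mol. The card's test on itself: each member is left out in turn and given the median of the others; the mean absolute error is 4.5 kcal/mol, and 20% of the estimates lie within two kcal/mol. For this reaction the estimate, the median of the other members, is 29.1 kcal/mol. The barrier from the calculation itself is 30.6 kcal/mol. Against the card's middle eight tenths this barrier lies inside the span. The estimate is 1.5 kcal/mol too low; this miss is smaller than the card's mean error, 4.5 kcal/mol. At the saddle point, for C3-C5 eight of ten of the card's reactions have 2.11 Å to 2.17 Å, the card estimates 2.13 Å, and the calculation gives 2.27 Å. By how far its bonds have changed, this is a late transition state.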